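Which bonds have to be made and broken in `C[N:3]=[C:7]=Nc1ccco1.C[C:8](=[O:2])[OH:6]>>C[NH:3]/[C:7](=N/c1ccco1)[O:2][C:8](C)=[O:6]`, and how high is the barrier of this step?

N3-H6 forms, C7-O2 forms, and O6-H6 breaks. The step drawn here, read from left to right, is an addition of a carboxylic acid to a carbodiimide over a ring of six, giving the O-acylisourea. The carbodiimide `C[N:3]=[C:7]=Nc1ccco1` carries a methyl group on N3 and a furan ring on its other nitrogen, bound through the ring carbon next to the ring oxygen. Its central carbon, C7, stands between two double bonds, one to N3 and one to that other nitrogen. The acid `C[C:8](=[O:2])[OH:6]` is acetic acid: C8 bears a methyl group, a double bond to O2 and a single bond to O6, and O6 bears H6. The oxygen that binds C7 is O2, the one drawn double to C8, and O6 is the one that loses H6. N3-C7 drops to a single bond, O2-C8 drops to a single bond, and C8-O6 rises to a double bond. In the product `C[NH:3]/[C:7](=N/c1ccco1)[O:2][C:8](C)=[O:6]`, N3 bears the former H6 beside its methyl group, C7 bears N3, O2 and the nitrogen with the furan ring, and O2 links C7 to C8.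

In this class two molecules meet at the saddle point; level, geometries and harmonic frequencies: B3LYP-D3(BJ)/def2-SVP; ideal gases, 298.15 K, 1 atm each; barriers count from the separated molecules. Three terms lead from the electronic barrier to the free energy of activation: zero-point energy, thermal enthalpy, and minus the temperature times the entropy, each as a change. This step shows 4.1 kcal/mol as electronic barrier and 14.2 kcal/mol in free energy, hence a correction of +10.1 kcal/mol. At the saddle point the two partners travel and tumble as one body; the free motion that is lost shows in the entropy term, +11.9 kcal/mol by itself. Among 53 steps of this class the correction runs from +9.5 kcal/mol to +11.4 kcal/mol in four cases of five, with +10.4 kcal/mol as its median; the step told here lies inside that range. The rule to carry over: electronic barrier plus 10.4 kcal/mol gives the barrier in free energy, within 1.0 kcal/mol for at least four in five counted steps. Tried on this step: 4.1 kcal/mol and 10.4 kcal/mol add up to 14.5 kcal/mol; the calculation gives 14.2 kcal/mol: 0.3 kcal/mol off, inside the margin. B3LYP-D3(BJ)/def2-SVP puts this step's electronic barrier too low: on the same geometries ωB97M-V/def2-TZVP gives 10.2 kcal/mol.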